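Two bonds have to be made and one broken in `C1COC(C[C:9]#[CH:1])O1.C1CO[BH:7]O1>>C1COC(C/[CH:9]=[CH:1]/[B:7]2OCCO2)O1`: C1-B7 and C9-H7 form, and B7-H7 breaks. As drawn, from left to right, this step is a hydroboration of an alkyne by a free monomeric borane, boron and hydrogen adding to one side over four centres. The alkyne `[CH:1]#[C:9]CC1OCCO1` is terminal: C1 carries one hydrogen and is triply bonded to C9, and C9 carries a methylene group that leads to the acetal carbon of a five-membered ring of two oxygen atoms and three carbon atoms. The borane `[BH:7]1OCCO1` has B7 in a five-membered ring of its own, in which two oxygen atoms flank the boron and a two-carbon bridge links those oxygens; the remaining substituent on B7 is H7. In the product `[CH:9](=[CH:1]\[B:7]1OCCO1)/CC1OCCO1`, C1-C9 is a double bond, the terminal carbon C1 bears B7 and its original hydrogen, and the internal carbon C9 bears the former H7 and the methylene group, with B7 and that methylene group drawn trans to each other. The geometries come from B3LYP-D3(BJ)/def2-SVP; the barriers, electronic energies in the gas phase, count from the separated molecules. -1.0 kcal/mol: by so much this step's barrier moves from M06-2X/def2-TZVP, 35.3 kcal/mol, to ωB97M-V/def2-TZVP, 34.3 kcal/mol. The 126 steps of its class computed alike show -0.7 kcal/mol in the median for that change, eight of ten between -1.6 kcal/mol and -0.2 kcal/mol: this step lies inside that span. The class moves by -0.7 kcal/mol in the median, by less than its allowance; on a single step the median may help or not; for a next step computed alike, put the ωB97M-V/def2-TZVP barrier at the M06-2X/def2-TZVP barrier plus the class's median, allowance 0.9 kcal/mol: it held in eight of ten or more of these steps. Taken as it is, this step's barrier at M06-2X/def2-TZVP misses the one at ωB97M-V/def2-TZVP by 1.0 kcal/mol; the sum comes to 34.6 kcal/mol with the median, 0.3 kcal/mol away: within the allowance. This step is not among the 126 steps counted.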